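What has to be made and broken when the carbene and the alkyne in `[Cl:2][C:1][Cl:6].CC(C)OC[C:8]#[CH:9]>>CC(C)OC[C:8]1=[CH:9][C@:1]1([Cl:2])[Cl:6]` react, and how high is the barrier?

Two bonds have to be made, C1-C9 and C1-C8, and both run to the same carbon, C1, while C9-C8 drops to a double bond. The step drawn here, read from left to right, is an addition of a singlet carbene to an alkyne (a cyclopropene forms). As drawn, no bond breaks: every atom of both molecules ends up in the one product.

Start with the carbene, `[Cl:2][C:1][Cl:6]`. It is dichlorocarbene, a single carbon, C1, with Cl2 and Cl6 as its two neighbours and nothing else attached, and both chlorines stay on it. The other molecule, `CC(C)OC[C:8]#[CH:9]`, is a terminal alkyne. C9 stands at the end of the triple bond and carries one hydrogen. C8 is the inner alkyne carbon and carries a methylene group, and that methylene group is joined to an ether oxygen, which in turn bears an isopropyl group. The two alkyne carbons therefore differ: a hydrogen sits on C9, a carbon chain on C8.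

The product, `CC(C)OC[C:8]1=[CH:9][C@:1]1([Cl:2])[Cl:6]`, has a new three-membered ring of C1, C8 and C9, and the double bond between C8 and C9 lies inside that ring. C1 now bears Cl2, Cl6 and its two new ring bonds, C9 keeps its hydrogen, and C8 keeps the methylene group of the ether chain.

On geometries from B3LYP-D3(BJ)/def2-SVP throughout: electronic energies in the gas phase, with barriers from the complex of the two partners. From the separated molecules this step's barrier at B3LYP-D3(BJ)/def2-SVP reads -2.1 kcal/mol: the minus sign means that the saddle point lies below them; they first bind to a complex 6.2 kcal/mol below them, and from that complex the barriers here are counted. Keep basis-set superposition in mind: with a double-zeta basis, partners that sit close use each other's basis functions, so the complex and the saddle point both come out a few kcal/mol too low relative to the separated molecules. This step's barrier reads 4.1 kcal/mol at B3LYP-D3(BJ)/def2-SVP and 7.7 kcal/mol at ωB97M-V/def2-TZVP, a move by +3.6 kcal/mol. Among the 111 steps of its class computed alike the median move is +3.5 kcal/mol; between +2.4 kcal/mol and +5.5 kcal/mol lie eight of ten: this step lies inside that span. For a next step of this class computed alike: add the class's median to the barrier at B3LYP-D3(BJ)/def2-SVP and allow for 2.0 kcal/mol: in eight of ten or more of these steps the sum lay that near the barrier at ωB97M-V/def2-TZVP. For this step too the sum came within the allowance: 7.6 kcal/mol, 0.1 kcal/mol from its barrier at ωB97M-V/def2-TZVP; with nothing added the two barriers lie 3.6 kcal/mol apart; this step is one of the 111 steps counted.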